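`NC(O)[N:7]=[C:6]=O.C[CH3:1]`

Which bonds have to be made and broken between C1, C6, N7 and H1 in `NC(O)[N:7]=[C:6]=O.C[CH3:1]>>C[CH2:1][C:6](=O)[NH:7]C(N)O`?

The steps classed with this one are steps that start from two molecules, taken from a public data set and computed anew; they share one pattern of bonds with it: a carbon-carbon bond forms, a hydrogen-nitrogen bond forms, a carbon-hydrogen bond breaks and a carbon-nitrogen double bond becomes a single bond. Of a structure only the changing bonds, and which of them have an atom in common, decide on membership; 10 non-hydrogen atoms is the largest member's size.

What are the two molecules? One is ethane: C1 is one of its two carbons and bears a methyl group and three hydrogens, H1 among them. The other is an isocyanate. C6 is its central carbon, doubly bonded to N7 on one side and to an oxygen on the other. N7 bears no hydrogen; its one substituent is a carbon that carries an amino group, a hydroxyl group and a hydrogen.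

Which bonds change? C1-C6 forms. C1-H1 breaks, and N7-H1 forms in the same step. N7-C6 drops to a single bond.

What do the reacting atoms make up at the saddle point? C1, C6, N7 and H1 stand in a ring of four atoms there.

What is new in the product? It is an amide. C6 bears the ethyl group, whose methylene carbon is C1, beside its oxygen and N7, and N7 bears the former H1 beside its carbon substituent.

Electronic energies in the gas phase, barriers from the separated molecules; both levels on geometries from B3LYP-D3(BJ)/def2-SVP.

Between M06-2X/def2-TZVP and ωB97M-V/def2-TZVP this step's barrier moves by -0.4 kcal/mol: from 67.4 kcal/mol to 67.0 kcal/mol. The class's own record, 76 steps computed alike: a median move of -0.9 kcal/mol, eight of ten from -1.6 kcal/mol to +0.5 kcal/mol: this step lies inside that span. The class's median move, -0.9 kcal/mol, is smaller than the allowance, so it is the allowance that counts; for a next step computed alike expect the barrier at ωB97M-V/def2-TZVP within 1.4 kcal/mol of its barrier at M06-2X/def2-TZVP plus the class's median: it held in eight of ten or more of these steps. Taken as it is, this step's barrier at M06-2X/def2-TZVP misses the one at ωB97M-V/def2-TZVP by 0.4 kcal/mol; with the median added the sum reads 66.5 kcal/mol and misses by 0.5 kcal/mol: within the allowance; for this one step adding the median widens the miss. This step belongs to the 76 steps counted.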